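`CC/[CH:6]=[CH:2]/[CH2:3][B:8](Cl)Cl`

In the reactant, B8 carries two chlorine atoms and sits on the methylene carbon C3. C3 is bonded to C2, C2 is double-bonded to C6, and C6 bears an ethyl group and one hydrogen. The double bond is drawn with the ethyl group and C3 on opposite sides. The step is drawn as `CC/[CH:6]=[CH:2]/[CH2:3][B:8](Cl)Cl>>CC[C@@H:6]([CH:2]=[CH2:3])[B:8](Cl)Cl`. On the right, B8 with its two chlorine atoms sits on C6, which keeps the ethyl group and becomes a stereocentre, and C3 is now a methylene end. B8-C6 forms and B8-C3 breaks. C3-C2 rises to a double bond, and C2-C6 drops to a single bond. The three carbons C3, C2 and C6 stay linked throughout, and boron passes from one end of this chain to the other.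

The step drawn here, read from left to right, is a 1,3-borotropic shift of an allylboron compound.

The drawing fixes which bonds change, and it leaves the height of the barrier open. How high is the barrier? From which point is it counted, and what becomes of the number when the same geometries are taken to other levels of theory?

Unless something else is named, barriers are counted from the reactant at its lowest located minimum and given in electronic energy, in the gas phase, at ωB97M-V/def2-TZVP//B3LYP-D3(BJ)/def2-SVP. Counted in this way, the calculation gives a barrier that comes to 21.2 kcal/mol in electronic energy above the reactant at its lowest located minimum at ωB97M-V/def2-TZVP//B3LYP-D3(BJ)/def2-SVP in the gas phase.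

The path from the saddle point also ends in a minimum on the reactant side, and that minimum is a starting point of its own. Counted from there, the step has a barrier that comes to 21.1 kcal/mol in electronic energy above the minimum at the reactant end of the path at ωB97M-V/def2-TZVP//B3LYP-D3(BJ)/def2-SVP in the gas phase.

Now the level of theory, with the geometries held fixed. Side by side, on the geometries optimised at B3LYP-D3(BJ)/def2-SVP, the saddle point's and those of the minima on both sides, the barrier in electronic energy above the reactant at its lowest located minimum in the gas phase comes to 24.2 kcal/mol at B3LYP-D3(BJ)/def2-SVP, 25.7 kcal/mol at B3LYP-D3(BJ)/def2-TZVP, 22.2 kcal/mol at ωB97X-D/6-311+G(d,p) and 21.2 kcal/mol at ωB97M-V/def2-TZVP. Taking the level of the geometries as the reference, set against B3LYP-D3(BJ)/def2-SVP, B3LYP-D3(BJ)/def2-TZVP//B3LYP-D3(BJ)/def2-SVP raises the barrier, counted from the reactant at its lowest located minimum, by 1.5 kcal/mol; both barriers are in electronic energy in the gas phase. On the same reference, set against B3LYP-D3(BJ)/def2-SVP, ωB97X-D/6-311+G(d,p)//B3LYP-D3(BJ)/def2-SVP lowers the barrier, counted from the reactant at its lowest located minimum, by 2.0 kcal/mol; both barriers are in electronic energy in the gas phase.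

Where does the step lead?

The step has a reaction energy of 2.6 kcal/mol in electronic energy between the minima at the two ends of the path at B3LYP-D3(BJ)/def2-SVP in the gas phase. It has a reaction energy of 2.3 kcal/mol in electronic energy between the minima at the two ends of the path at ωB97M-V/def2-TZVP//B3LYP-D3(BJ)/def2-SVP in the gas phase.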